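Each reactant is a five-membered ring, drawn as `[O:2]=[C:1]1[CH:10]=[C:3](OC(F)(F)F)[N:5](c2ccccc2)[C:9]1=[O:6]` and `CC(=O)O[C:3]1=[CH:10][C:1](=[O:2])[C:9](=[O:6])[N:5]1c1ccccc1`. Going round it, N5 carries a phenyl group and is bonded to C3 and C9, C3 is double-bonded to C10, and C1 and C9 are neighbouring carbonyl carbons. The one change stands on C3: the oxygen attached there bears a trifluoromethyl group in one member and an acetyl group in the other.

What happens in the step? N5-C9 and C9-C1 break, and C9 leaves with O6 as carbon monoxide, `[C-]#[O+]`. The ring opens to an open-chain product, in which N5-C3 and C1-C10 rise to double bonds and C10-C3 drops to a single bond. The varied group therefore sits directly on a reacting atom.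

What should this change do to the barrier? From the structures one would expect the oxygen on C3 to pass a lone pair through C10 into the C1 carbonyl, and that donation should stabilise the reactant ring. The forecaster reasoned that the same oxygen would donate only into the new double bond between C3 and N5 near the product. It argued that N5 would also donate into C3 there. A stronger donor should then stabilise the reactant more than the transition state, and that should raise the barrier. The forecaster judged the acetoxy oxygen to be the stronger donor, even with its acyl group attached. It thought the lone pairs of the trifluoromethoxy oxygen would be pulled toward the three fluorines. The forecaster expected the trifluoromethoxy member to have the lower barrier, and it put a size on the gap from the difference between the two donors.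

What follows is electronic energy at ωB97M-V/def2-TZVP on geometries from B3LYP-D3(BJ)/def2-SVP in the gas phase wherever nothing else is named, with each barrier counted from the reactant at its lowest located minimum. On the ordering of the two members in the calculation, the blind forecast that the trifluoromethoxy member would have the lower barrier does not hold: the barrier in electronic energy above the reactant at its lowest located minimum at ωB97M-V/def2-TZVP//B3LYP-D3(BJ)/def2-SVP in the gas phase for the acetoxy member, 35.1 kcal/mol, is lower than that for the trifluoromethoxy member, 36.9 kcal/mol. The blind forecast of 1.5 kcal/mol for the gap by which the trifluoromethoxy member would lie below the other, both barriers taken in electronic energy above the reactant at its lowest located minimum at ωB97M-V/def2-TZVP//B3LYP-D3(BJ)/def2-SVP in the gas phase, came out 3.3 kcal/mol too large.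

With the acetoxy group on C3 in place of the trifluoromethoxy group, the barrier in electronic energy above the reactant at its lowest located minimum at ωB97M-V/def2-TZVP//B3LYP-D3(BJ)/def2-SVP in the gas phase of the acetoxy member lies 1.8 kcal/mol below that of the trifluoromethoxy member.

What do the two transition states look like? The bonds to ask about are those that tie C9 to the ring, N5-C9 and C9-C1. Bond orders are Wiberg bond orders in the IAO basis and charges are IAO charges, at B3LYP-D3(BJ)/def2-SVP. The two members are about the same in the mean share of their change in bond order that the two breaking bonds have made, the charge on N5, the charge on C9, the charge on C1 and the synchronicity, all at the transition state. As for the position along the path, the transition state is late in both members.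

Where does the step end? Each member arrives at its open-chain product and carbon monoxide. The reaction energy in electronic energy between the separate, relaxed molecules of the two sides at ωB97M-V/def2-TZVP//B3LYP-D3(BJ)/def2-SVP in the gas phase for the acetoxy member, 21.4 kcal/mol, is lower than that for the trifluoromethoxy member, 23.0 kcal/mol.

One further comparison remains for the reader, the barriers from the method that supplied the geometries. The barrier in electronic energy above the reactant at its lowest located minimum at B3LYP-D3(BJ)/def2-SVP in the gas phase for the trifluoromethoxy member, 36.4 kcal/mol, and that for the acetoxy member, 36.3 kcal/mol, are about the same.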